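Let us write it up, `Clc1ccc([N:6]=[N+:5]=[N-:1])cc1.c1coc([C:4]#[CH:2])n1>>Clc1ccc(-[n:6]2[n:5][n:1][c:4](-c3ncco3)[cH:2]2)cc1`, and start with the bonds: N6-C2 and N1-C4 have to be made, and no bond has to be broken outright. N6 carries the chlorophenyl ring and has to reach C2, the alkyne carbon with the hydrogen. At the other end of the azide, N1 has to reach C4, the alkyne carbon that carries the oxazole ring. N5 stands between N6 and N1 and keeps both neighbours, and C2-C4, drawn as a triple bond, ends up inside the new five-membered ring of the product.

As drawn, from left to right, this step is a 1,3-dipolar cycloaddition of an azide to an alkyne.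

At the saddle point the reacting atoms form a ring of five atoms. We have that saddle point and the minima on both sides from an optimisation at B3LYP-D3(BJ)/def2-SVP, and every other level here is a single point on those geometries. We put two questions on the board. How high is the barrier at the level of the geometries? And how far does that number differ from level to level?

For what comes, the setting, unless another is named: electronic energy, B3LYP-D3(BJ)/def2-SVP, the gas phase, with a barrier measured from the separated molecules. Our starting number is a barrier of 14.3 kcal/mol in electronic energy above the separated molecules at B3LYP-D3(BJ)/def2-SVP in the gas phase. For the whole step, from left to right, we write down a -73.9 kcal/mol reaction energy in electronic energy between the separate, relaxed molecules of the two sides at B3LYP-D3(BJ)/def2-SVP in the gas phase.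

Now the other levels, one functional after another and, within each, one basis set after another. We begin with a barrier of 14.0 kcal/mol in electronic energy above the separated molecules at PBE0-D3(BJ)/def2-SVP//B3LYP-D3(BJ)/def2-SVP in the gas phase, and beside it we note a -83.4 kcal/mol reaction energy in electronic energy between the separate, relaxed molecules of the two sides at PBE0-D3(BJ)/def2-SVP//B3LYP-D3(BJ)/def2-SVP in the gas phase. From B3LYP-D3(BJ)/def2-SVP to PBE0-D3(BJ)/def2-SVP//B3LYP-D3(BJ)/def2-SVP the barrier, counted from the separated molecules, moves by 0.3 kcal/mol: the two values count as about the same; both barriers are in electronic energy in the gas phase. Its neighbour on the board shows a barrier of 16.8 kcal/mol in electronic energy above the separated molecules at PBE0-D3(BJ)/def2-TZVP//B3LYP-D3(BJ)/def2-SVP in the gas phase and a -77.9 kcal/mol reaction energy in electronic energy between the separate, relaxed molecules of the two sides at PBE0-D3(BJ)/def2-TZVP//B3LYP-D3(BJ)/def2-SVP in the gas phase. From B3LYP-D3(BJ)/def2-SVP to PBE0-D3(BJ)/def2-TZVP//B3LYP-D3(BJ)/def2-SVP the barrier, counted from the separated molecules, rises by 2.5 kcal/mol; both barriers are in electronic energy in the gas phase.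

The next pair opens with a barrier of 18.2 kcal/mol in electronic energy above the separated molecules at ωB97X-D/def2-SVP//B3LYP-D3(BJ)/def2-SVP in the gas phase, written next to a -81.1 kcal/mol reaction energy in electronic energy between the separate, relaxed molecules of the two sides at ωB97X-D/def2-SVP//B3LYP-D3(BJ)/def2-SVP in the gas phase. From B3LYP-D3(BJ)/def2-SVP to ωB97X-D/def2-SVP//B3LYP-D3(BJ)/def2-SVP the barrier, counted from the separated molecules, rises by 3.9 kcal/mol; both barriers are in electronic energy in the gas phase. Its neighbour shows a barrier of 19.6 kcal/mol in electronic energy above the separated molecules at ωB97X-D/6-311+G(d,p)//B3LYP-D3(BJ)/def2-SVP in the gas phase and a -75.9 kcal/mol reaction energy in electronic energy between the separate, relaxed molecules of the two sides at ωB97X-D/6-311+G(d,p)//B3LYP-D3(BJ)/def2-SVP in the gas phase. From B3LYP-D3(BJ)/def2-SVP to ωB97X-D/6-311+G(d,p)//B3LYP-D3(BJ)/def2-SVP the barrier, counted from the separated molecules, rises by 5.3 kcal/mol; both barriers are in electronic energy in the gas phase.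

That leaves one level on the board, with a barrier of 22.0 kcal/mol in electronic energy above the separated molecules at M06-2X/def2-TZVP//B3LYP-D3(BJ)/def2-SVP in the gas phase and a -71.9 kcal/mol reaction energy in electronic energy between the separate, relaxed molecules of the two sides at M06-2X/def2-TZVP//B3LYP-D3(BJ)/def2-SVP in the gas phase. From B3LYP-D3(BJ)/def2-SVP to M06-2X/def2-TZVP//B3LYP-D3(BJ)/def2-SVP the barrier, counted from the separated molecules, rises by 7.7 kcal/mol; both barriers are in electronic energy in the gas phase.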